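`COC(=O)[C:8](C#N)=[N+:3]=[N-:4].CC[C:2]#[CH:9]`

The bonds change within a ring of five reacting atoms at the saddle point: C8, N3 and N4 of the diazo compound, C9 and C2 of the alkyne. The case is `COC(=O)[C:8](C#N)=[N+:3]=[N-:4].CC[C:2]#[CH:9]>>CC[C:2]1=[CH:9][N:4]=[N:3][C@:8]1(C#N)C(=O)OC`. In `COC(=O)[C:8](C#N)=[N+:3]=[N-:4]` the carbon C8 carries an ester group and a cyano group and is joined to N3, which bears the formal positive charge; the terminal N4 bears the negative one. In `CC[C:2]#[CH:9]` the carbon C2 holds the ethyl group and C9 holds the hydrogen.

Two bonds form. C8-C2 is a new bond between the substituted carbon of the diazo compound and the substituted carbon of the alkyne, and N4-C9 closes the cycle at the unsubstituted end. As drawn, C8-N3 drops to a single bond, and the triple bond C2-C9 is drawn double in `CC[C:2]1=[CH:9][N:4]=[N:3][C@:8]1(C#N)C(=O)OC`. The product is a ring of five members in which C8 has become a stereocentre with four different neighbours.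

The saddle point and the minima on both sides were optimised at B3LYP-D3(BJ)/def2-SVP in the gas phase; every other level treated here is a single point on those structures. Two questions are open. How high is the barrier at the level of the geometries? What do the other two levels give for it, and for the reaction energy?

On conventions, what follows is electronic energy at B3LYP-D3(BJ)/def2-SVP in the gas phase wherever nothing else is named, with each barrier counted from the separated molecules. For the climb to the saddle point, keeping the structures of the saddle point and of the minima on both sides as B3LYP-D3(BJ)/def2-SVP gave them, the barrier in electronic energy above the separated molecules in the gas phase is 15.2 kcal/mol at B3LYP-D3(BJ)/def2-SVP, 23.4 kcal/mol at B3LYP/def2-SVP and 17.8 kcal/mol at PBE0-D3(BJ)/def2-TZVP.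

The reaction energies come next, in the same order of levels. The level of the geometries yields a reaction energy in electronic energy between the separate, relaxed molecules of the two sides at B3LYP-D3(BJ)/def2-SVP in the gas phase that comes to -41.3 kcal/mol. Next stands a reaction energy in electronic energy between the separate, relaxed molecules of the two sides at B3LYP/def2-SVP//B3LYP-D3(BJ)/def2-SVP in the gas phase that comes to -33.4 kcal/mol. The third level returns a reaction energy in electronic energy between the separate, relaxed molecules of the two sides at PBE0-D3(BJ)/def2-TZVP//B3LYP-D3(BJ)/def2-SVP in the gas phase that comes to -45.5 kcal/mol.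

There remain the shifts of the barrier against the level of the geometries. For this saddle point, in electronic energy in the gas phase, the change from B3LYP-D3(BJ)/def2-SVP to B3LYP/def2-SVP//B3LYP-D3(BJ)/def2-SVP raises the barrier, counted from the separated molecules, by 8.2 kcal/mol. With the third level, in electronic energy in the gas phase, the change from B3LYP-D3(BJ)/def2-SVP to PBE0-D3(BJ)/def2-TZVP//B3LYP-D3(BJ)/def2-SVP raises the barrier, counted from the separated molecules, by 2.6 kcal/mol.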